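At the saddle point the reacting atoms form a ring of five atoms. Which atoms are they? The drawn reaction says: `COC(=O)[N:3]=[N+:7]=[N-:5].CC[CH:1]=[C:4](C)C>>CC[C@@H:1]1[N:5]=[N:7][N:3](C(=O)OC)[C:4]1(C)C`. N3, N7 and N5 are the chain of `COC(=O)[N:3]=[N+:7]=[N-:5]`, with the ester group on N3. C1 and C4 are the double bond of `CC[CH:1]=[C:4](C)C`, with two methyl groups on C4 and an ethyl group on C1. Two bonds form, N3-C4 and N5-C1. C4-C1 drops to a single bond. N3-N7 drops to a single bond. As drawn, from left to right, this step is a 1,3-dipolar cycloaddition of an azide to an alkene.

What has to be known before any number is trusted? First, where the structures come from: the saddle point and the minima on both sides were optimised at B3LYP-D3(BJ)/def2-SVP, and every other level is a single point on those structures. Second, how high is the barrier, and how far does its number differ from level to level? What follows is electronic energy at B3LYP-D3(BJ)/def2-SVP in the gas phase, with each barrier counted from the separated molecules, wherever nothing else is named.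

Take the shifts one at a time. What does a change of basis set alone do, with the functional kept? In electronic energy in the gas phase, the change from B3LYP-D3(BJ)/def2-SVP to B3LYP-D3(BJ)/def2-TZVP//B3LYP-D3(BJ)/def2-SVP raises the barrier, counted from the separated molecules, by 4.5 kcal/mol. And a change of functional alone, on the same basis set? In electronic energy in the gas phase, the change from B3LYP-D3(BJ)/def2-SVP to ωB97X-D/def2-SVP//B3LYP-D3(BJ)/def2-SVP raises the barrier, counted from the separated molecules, by 5.0 kcal/mol. What if that new functional is paired with a different basis set? In electronic energy in the gas phase, the change from B3LYP-D3(BJ)/def2-SVP to ωB97X-D/6-311+G(d,p)//B3LYP-D3(BJ)/def2-SVP raises the barrier, counted from the separated molecules, by 6.3 kcal/mol. One level remains, a third functional with a fourth basis set. In electronic energy in the gas phase, the change from B3LYP-D3(BJ)/def2-SVP to M06-2X/6-31G(d)//B3LYP-D3(BJ)/def2-SVP raises the barrier, counted from the separated molecules, by 4.8 kcal/mol.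

A shift alone leaves the height itself open. How high does the saddle point stand at each level? The starting point for every shift is a barrier that comes to 11.8 kcal/mol in electronic energy above the separated molecules at B3LYP-D3(BJ)/def2-SVP in the gas phase. The first single point has a barrier that comes to 16.3 kcal/mol in electronic energy above the separated molecules at B3LYP-D3(BJ)/def2-TZVP//B3LYP-D3(BJ)/def2-SVP in the gas phase. Next in the same order comes a barrier that comes to 16.8 kcal/mol in electronic energy above the separated molecules at ωB97X-D/def2-SVP//B3LYP-D3(BJ)/def2-SVP in the gas phase. Then the calculation has a barrier that comes to 18.1 kcal/mol in electronic energy above the separated molecules at ωB97X-D/6-311+G(d,p)//B3LYP-D3(BJ)/def2-SVP in the gas phase. Last of the five stands a barrier that comes to 16.6 kcal/mol in electronic energy above the separated molecules at M06-2X/6-31G(d)//B3LYP-D3(BJ)/def2-SVP in the gas phase.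

What remains open is the far end of the step: where does `CC[C@@H]1N=NN(C(=O)OC)C1(C)C` lie against the two starting molecules, at the same five levels? The geometry's own level has a reaction energy of -31.6 kcal/mol in electronic energy between the separate, relaxed molecules of the two sides at B3LYP-D3(BJ)/def2-SVP in the gas phase. The same minima then carry a reaction energy of -23.9 kcal/mol in electronic energy between the separate, relaxed molecules of the two sides at B3LYP-D3(BJ)/def2-TZVP//B3LYP-D3(BJ)/def2-SVP in the gas phase. After it comes a reaction energy of -38.5 kcal/mol in electronic energy between the separate, relaxed molecules of the two sides at ωB97X-D/def2-SVP//B3LYP-D3(BJ)/def2-SVP in the gas phase. The order continues with a reaction energy of -35.0 kcal/mol in electronic energy between the separate, relaxed molecules of the two sides at ωB97X-D/6-311+G(d,p)//B3LYP-D3(BJ)/def2-SVP in the gas phase. It closes with a reaction energy of -39.3 kcal/mol in electronic energy between the separate, relaxed molecules of the two sides at M06-2X/6-31G(d)//B3LYP-D3(BJ)/def2-SVP in the gas phase.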